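`C[C:9](=[CH2:8])[C:7](F)=[CH2:5].COC[CH:4]=[O:2]>>COC[C@H:4]1[CH2:8][C:9](C)=[C:7](F)[CH2:5][O:2]1`

`C[C:9](=[CH2:8])[C:7](F)=[CH2:5].C[CH:4]=[O:2]>>C[C:9]1=[C:7](F)[CH2:5][O:2][C@H:4](C)[CH2:8]1`

Read from left to right, both reactions drawn here are of one class: each is a hetero-Diels-Alder reaction of a diene with a heterodienophile.

The single change between the two structures sits on C4, the carbonyl carbon of the aldehyde and an atom that gains a bond: the methoxymethyl member carries a methoxymethyl group there, the methyl member a methyl group. The aldehyde of the methoxymethyl member is methoxyacetaldehyde, whose ether oxygen stands one carbon away from C4; the aldehyde of the methyl member is acetaldehyde. Both members share one diene, a four-carbon chain running C8, C9, C7, C5, with a double bond at each end, a methyl group on C9 and a fluorine atom on C7. Two bonds form in each reaction: C8-C4 joins the methylene end C8 to the carbonyl carbon, and C5-O2 joins the methylene end C5 to the carbonyl oxygen. No bond breaks outright. C4-O2, C8-C9 and C7-C5 each drop to a single bond, and C9-C7 rises to a double bond. Each product is a six-membered ring of O2, C4, C8, C9, C7 and C5 containing one oxygen atom. Its ring double bond carries the methyl group on C9 and the fluorine atom on C7, and C4 bears a hydrogen atom and the varied group, drawn with a defined configuration.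

For either member a barrier is the height above the separated molecules; no structure is optimised anew in the solvent model: the geometries are the gas-phase ones; at 1.0 kcal/mol or less a gap counts as too close to call; the numbers compared are electronic energies at B3LYP-D3(BJ)/def2-SVP. For the methoxymethyl member the barrier in the gas phase is 17.9 kcal/mol, for the methyl member it is 23.1 kcal/mol; the methoxymethyl member's is the lower by 5.2 kcal/mol. In a conductor-like polarizable continuum model of acetonitrile the barrier is 19.8 kcal/mol for the methoxymethyl member and 24.1 kcal/mol for the methyl member; between the two lies a gap of 4.3 kcal/mol, the methoxymethyl member being the lower. Between the gas phase and the conductor-like model of acetonitrile the two barriers move by +1.9 kcal/mol (the methoxymethyl member) and +1.0 kcal/mol (the methyl member): the gap (the methyl member's barrier less the methoxymethyl member's) goes from +5.2 kcal/mol to +4.3 kcal/mol and so moves by 0.9 kcal/mol. Over 501 counted pairs, made of 513 reactions of this class, 0.9 kcal/mol is the median size of a barrier's move and 0.6 kcal/mol that of a gap's; eight of ten gaps move by 1.3 kcal/mol or less; the order that is called in the gas phase, in 350 pairs, stands in the conductor-like model of acetonitrile in 322, is turned round in none and is too close to call in 28; the count takes in this pair too. When a further pair of the class is taken up, take the gap in the gas phase as the estimate of the gap in the conductor-like model of acetonitrile, usually to within 1.3 kcal/mol; the barriers themselves move somewhat further: 0.9 kcal/mol in the median against 0.6 kcal/mol, less than twice as far; what is counted is what the change of medium does to a pair's gap, not the error of the continuum model. Here the gap moves by 0.9 kcal/mol, which is within the allowance of 1.3 kcal/mol; the methoxymethyl member has the lower barrier in the gas phase and in the conductor-like model of acetonitrile alike: the order holds.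

How often such an estimate holds was counted on some computed cases of the class; for further cases it may hold less often.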